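Let us stand at the reactant end of the path and simply read what is drawn. The reactant is `C=N/[N+:2](C)=[C-:9]\[CH2:5][CH2:7]C`. N2 carries a formal positive charge and a methyl group, and it is drawn with a double bond to C9, which carries the formal negative charge. C9 holds a propyl chain: C5 is bonded to C9, C7 is bonded to C5, and a methyl group closes the chain. On the other side of N2 sits the nitrogen of a methylene imine unit, and that part is drawn the same in the product.

The product is `C=N[N:2](C)[C:9](=[CH2:5])[CH2:7]C`. Now we compare the two drawings atom by atom. C7 with its methyl group, an ethyl group as a whole, has left C5 and sits on C9. So C7-C9 forms and C7-C5 breaks. C5 stays on C9 as a terminal methylene, and C9-C5 rises to a double bond. N2-C9 drops to a single bond, and both formal charges are gone. The migrating carbon C7, its origin C5 and its destination C9 are three atoms that make a ring at the transition state, while N2-C9 lies outside that ring.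

What do we want to know? How high is the barrier for moving an ethyl group from one carbon to its neighbour? Where on the path does the transition state lie? And what do the two bonds at C7 look like at points along the way?

Two conventions go on the board. For the energies, unless something else is named, an energy here is an electronic energy at B3LYP-D3(BJ)/def2-SVP in the gas phase, and a barrier is counted from the minimum at the reactant end of the path. For the bonds, the bond orders are of Wiberg's kind, in the IAO basis.

We start walking from the reactant end and look at C7, watching its distance to C9 across the chain and its bond to C5: at 4% of the stretch of the path in which the bonds change the electronic energy at B3LYP-D3(BJ)/def2-SVP in the gas phase is 14.2 kcal/mol above the minimum at the reactant end of the path, with C7-C9 at 2.23 Å (bond order 0.06), C7-C5 at 1.58 Å (0.94).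

Next we ask for the top of the profile. According to the calculation, the transition state comes at 54% of the stretch of the path in which the bonds change. As for its character, judged by how far the bond changes have come, the transition state is central. The climb to it comes out as a barrier of 43.5 kcal/mol in electronic energy above the minimum at the reactant end of the path at B3LYP-D3(BJ)/def2-SVP in the gas phase. A single-point energy on the same geometries gives a barrier of 46.0 kcal/mol in electronic energy above the minimum at the reactant end of the path at ωB97M-V/def2-TZVP//B3LYP-D3(BJ)/def2-SVP in the gas phase.

Does the path have one event or several? In the computed profile, along the path the bonds change in one stage.

Beyond the top we look again at the same three carbons, at what C7 now has with C9 and what remains of its tie to C5: at 74% of the stretch of the path in which the bonds change the electronic energy at B3LYP-D3(BJ)/def2-SVP in the gas phase is 31.2 kcal/mol above the minimum at the reactant end of the path, with C7-C9 at 1.75 Å (bond order 0.78), C7-C5 at 2.11 Å (0.19).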